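`C=C[CH:3]=[C:9]=O.CCO[CH:8]=[CH2:6]`

A vinyl group sits on C3 of the ketene `C=C[CH:3]=[C:9]=O`, and C3 also carries one hydrogen; its neighbour C9 is the ketene carbon, double-bonded both to C3 and to the oxygen. In the ethyl vinyl ether `CCO[CH:8]=[CH2:6]`, an ethoxy group sits on C8, which also carries one hydrogen, and its neighbour C6 is a methylene end. The step as drawn is `C=C[CH:3]=[C:9]=O.CCO[CH:8]=[CH2:6]>>C=C[C@@H:3]1[C:9](=O)[C@@H:8](OCC)[CH2:6]1`. As drawn, from left to right, this step is a [2+2] cycloaddition of a ketene with an alkene to a cyclobutanone.

The vinyl-bearing carbon of the ketene bonds to the methylene end: C3-C6 forms. The ketene carbon bonds to the ethoxy-bearing carbon: C9-C8 forms. C3-C9 drops to a single bond, and C8-C6 drops to a single bond. The ketene and the ether each bring two carbons to the product `C=C[C@@H:3]1[C:9](=O)[C@@H:8](OCC)[CH2:6]1`, a ring of four carbons with C9 as its carbonyl carbon, lying between C3 and C8. C6 closes the ring on the opposite side from C9. C3 and C8 are drawn as stereocentres in the product, each with one hydrogen.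

The barriers told here are electronic energies, all at B3LYP-D3(BJ)/def2-SVP; nothing was optimised in a solvent model: the gas-phase geometries are kept, and the energy in such a model is computed on them as they are; barriers are heights above the separated molecules. For this step the calculation gives a barrier of 21.1 kcal/mol in the gas phase and of 19.1 kcal/mol in a conductor-like polarizable continuum model of acetonitrile: the change of medium shifts the barrier by -2.0 kcal/mol. Taking the 72 counted steps of the class together, a median shift of -3.5 kcal/mol is found, and a span of -5.8 kcal/mol to -1.8 kcal/mol for eight of ten; this step is one of the counted; it lies within that span. As for a further step of this class, to get the barrier in the conductor-like model of acetonitrile, take 3.5 kcal/mol off the one in the gas phase, plus or minus 2.3 kcal/mol (so far does the span reach from its median); the margin speaks of the shift alone and leaves open whether the continuum model is right; with 2.3 kcal/mol of margin on 3.5 kcal/mol, eight cases of ten share the sign of the shift, while its size runs from -5.8 kcal/mol to -1.8 kcal/mol. Worked through for this step, 21.1 kcal/mol less 3.5 kcal/mol equals 17.6 kcal/mol; computed in the conductor-like model of acetonitrile, the barrier is 19.1 kcal/mol; the gap, 1.5 kcal/mol, lies inside the margin; with nothing taken off the gap would be 2.0 kcal/mol.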